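The first reactant, `CC(=O)[C:3]#[N+:8][O-:4]`, is a nitrile oxide. Its carbon C3 carries an acetyl group and is drawn with a triple bond to N8, which bears a formal positive charge. N8 is joined in turn to O4, which bears the formal negative charge. The second reactant, `CN(C)C(=O)[C:5]#[CH:7]`, is a terminal alkyne. C7 carries only a hydrogen, while C5 carries the carbonyl carbon of a dimethylamide group.

The product is `CC(=O)[c:3]1[n:8][o:4][c:5](C(=O)N(C)C)[cH:7]1`, a ring of five atoms as drawn, with the acetyl group still on C3 and the amide still on C5. Two bonds form: C3-C7 is a new bond between the two carbon ends, and O4-C5 is a new bond between the oxygen end and the substituted alkyne carbon. The atoms C3, N8, O4, C5 and C7 make up the ring of five atoms at the transition state.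

Three things are open. How high is the climb? Where on the path does the transition state lie? Do the two new bonds grow side by side, or one after the other?

A convention is needed for the energies: barriers are counted from the complex of the two partners; unless something else is named they are given in electronic energy, in the gas phase, at B3LYP-D3(BJ)/def2-SVP. A second one covers the electronic quantities: the charges are IAO charges and the bond orders are of Wiberg's kind, in the IAO basis.

How high is the climb? The saddle point stands at a barrier in electronic energy above the complex of the two partners at B3LYP-D3(BJ)/def2-SVP in the gas phase that comes to 10.9 kcal/mol. On the same geometry a second treatment yields a barrier in electronic energy above the complex of the two partners at ωB97M-V/def2-TZVP//B3LYP-D3(BJ)/def2-SVP in the gas phase that comes to 13.8 kcal/mol.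

Where does that saddle point lie? According to the calculation, the transition state lies at 17% of the stretch of the path in which the bonds change. In terms of the bonds, judged by how far the bond changes have come, the transition state is early.

The thing to look at just beyond the saddle point is the pair of gaps that must close, one between the two carbons and one between oxygen and carbon. In the computed path, at 24% of the stretch of the path in which the bonds change the electronic energy at B3LYP-D3(BJ)/def2-SVP in the gas phase is 9.8 kcal/mol above the complex of the two partners, with C3-C7 at 2.00 Å (bond order 0.41), O4-C5 at 2.64 Å (0.18).

Do the two bonds then keep pace with each other? The calculation locates the midpoint of each change: C3-C7 reaches half of its change at 34% of the stretch of the path in which the bonds change, and O4-C5 reaches half of its change at 64% of that stretch. As for the sequence, along the path O4-C5 lags behind C3-C7.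

Is there a pause between the two changes? On this point, along the path the bonds change in one stage.

What remains is the product end, where the ring is drawn closed. The quantities to read there are the two lengths against their bond orders, and the energy of the system relative to the complex it started from. Near the end of the path, at 98% of the stretch of the path in which the bonds change the electronic energy at B3LYP-D3(BJ)/def2-SVP in the gas phase is 65.3 kcal/mol below the complex of the two partners, with C3-C7 at 1.45 Å (bond order 1.18), O4-C5 at 1.49 Å (1.01).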